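What barrier does this step have, and how far does that number differ from one level of theory to another?

In `O=[C:3]=[CH:6]F`, the central ketene carbon C3 carries its oxygen and is double-bonded to C6, which bears a fluorine and a hydrogen. In `C[C:5](F)=[C:8]=O`, the central ketene carbon C8 carries its oxygen and is double-bonded to C5, which bears a fluorine and a methyl group. The step drawn here, read from left to right, is a [2+2] cycloaddition of two ketenes to a cyclobutane-1,3-dione. Two bonds form, C6-C8 and C3-C5, and each joins the end carbon of one ketene to the central carbon of the other. C6-C3 drops to a single bond, and so does C5-C8. The product `C[C@:5]1(F)[C:8](=O)[C@@H:6](F)[C:3]1=O` has a four-membered ring, C5, C3, C6 and C8 in that order, with carbonyl groups on C3 and C8.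

The saddle point and the minima on both sides were optimised at B3LYP-D3(BJ)/def2-SVP, in the gas phase. Every other level here is a single point on those geometries. Energies are given in electronic energy at B3LYP-D3(BJ)/def2-SVP in the gas phase, unless something else is named, and a barrier is counted from the separated molecules.

How high does the saddle point stand above the two separate ketenes? The calculation finds a barrier of 1.9 kcal/mol in electronic energy above the separated molecules at B3LYP-D3(BJ)/def2-SVP in the gas phase. From a second starting point the step has a barrier of 7.6 kcal/mol in electronic energy above the complex of the two partners at B3LYP-D3(BJ)/def2-SVP in the gas phase. Counted from the complex of the two partners the barrier in electronic energy at B3LYP-D3(BJ)/def2-SVP in the gas phase is 5.7 kcal/mol higher than counted from the separated molecules. Keep basis-set superposition in mind: with a double-zeta basis, partners that sit close use each other's basis functions, so the complex and the saddle point both come out a few kcal/mol too low relative to the separated molecules. What lies between the two sides of the reaction? The optimised structures have a reaction energy of -42.3 kcal/mol in electronic energy between the separate, relaxed molecules of the two sides at B3LYP-D3(BJ)/def2-SVP in the gas phase.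

What does a second basis set give on the same geometries? This single point has a barrier of 0.5 kcal/mol in electronic energy above the separated molecules at B3LYP-D3(BJ)/6-31G(d)//B3LYP-D3(BJ)/def2-SVP in the gas phase. Going from B3LYP-D3(BJ)/def2-SVP to B3LYP-D3(BJ)/6-31G(d)//B3LYP-D3(BJ)/def2-SVP, in electronic energy in the gas phase, lowers the barrier, counted from the separated molecules, by 1.4 kcal/mol. Beside that number stands a barrier of 6.5 kcal/mol in electronic energy above the complex of the two partners at B3LYP-D3(BJ)/6-31G(d)//B3LYP-D3(BJ)/def2-SVP in the gas phase. For the two sides of the reaction, the same single point has a reaction energy of -44.3 kcal/mol in electronic energy between the separate, relaxed molecules of the two sides at B3LYP-D3(BJ)/6-31G(d)//B3LYP-D3(BJ)/def2-SVP in the gas phase.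

The next level has another functional and another basis set, and it too is a single point on the same geometries. What does it give for the climb? The answer is a barrier of 8.8 kcal/mol in electronic energy above the separated molecules at ωB97X-D/def2-TZVP//B3LYP-D3(BJ)/def2-SVP in the gas phase. Going from B3LYP-D3(BJ)/def2-SVP to ωB97X-D/def2-TZVP//B3LYP-D3(BJ)/def2-SVP, in electronic energy in the gas phase, raises the barrier, counted from the separated molecules, by 6.9 kcal/mol. For the two sides of the reaction, this single point has a reaction energy of -43.0 kcal/mol in electronic energy between the separate, relaxed molecules of the two sides at ωB97X-D/def2-TZVP//B3LYP-D3(BJ)/def2-SVP in the gas phase.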